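The groups around the reacting atoms can be read from the drawn reaction, `C(c1c2c(c(-c3ccc(C(C)(C)C)cc3)ccn2)[n:5]cc1)N/C(N)=N\[H].C[CH2:1][Br:7]>>c1(c2[n+:5](ccc(CN/C(N)=N\[H])c2ncc1)[CH2:1]C)-c1ccc(cc1)C(C)(C)C.[Br-:7]`. N5 is a ring nitrogen in a core of two fused six-membered rings. Its two ring neighbours are an unsubstituted ring carbon and a fusion carbon. The ring position just beyond that fusion carbon, in the other ring, carries a phenyl ring with a tert-butyl group. The carbon opposite N5 in its own ring carries a methylene bound to a guanidine group, and a second ring nitrogen sits in the other ring, on the other fusion carbon. C1 is the methylene carbon of bromoethane and bears a methyl group and Br7. One bond forms, N5-C1, and one breaks, C1-Br7. In the products N5 carries a formal positive charge and Br7 is bromide.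

The change drawn is a displacement of halide from an alkyl halide by a pyridine-type nitrogen.

The forecaster reasoned that separating charges between two neutral molecules would be costly. It reasoned that the second ring nitrogen should weaken the lone pair of N5 somewhat. The forecaster thought that the aryl group beside N5 and the methyl of the ethyl group would raise the barrier and favour a longer forming bond. It judged that the guanidine could help only through long-range electrostatics or a folded geometry. The forecaster pictured a late transition state with the carbon-bromine bond stretched and the bond to nitrogen fairly advanced.

The computed saddle point has N5-C1 measuring 1.94 Å and C1-Br7 at 2.63 Å in the transition structure. For comparison, the two sides of the step show C1-Br7 of length 1.96 Å at the path's start and an N5-C1 distance of 1.51 Å at the product end. Regarding the forming bond, the blind guess of 2.03 Å for N5-C1 in the transition state lay 0.09 Å too long. The guess of 2.50 Å for C1-Br7 turned out 0.13 Å too short.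

GFN2-xTB supplied the Wiberg bond orders and the charges. The computed bonding at the transition state comes to N5-C1 with a bond order of 0.44 at the saddle point and C1-Br7 with a bond order of 0.40. The three reacting atoms form an arrangement with N5-C1-Br7 at 163° in the transition state.

Which partner gives electrons? The substrate has given up charge at the transition state, and the bromoethane has taken up charge at the transition state.

How high does this saddle point stand? A neural network potential named OrbMol v2 produced the structures and energies. Barriers count from the separated molecules, as gas-phase electronic energy, except where stated. The computation returns a barrier of 28.3 kcal/mol. The blind forecast of 28.0 kcal/mol for the barrier came out 0.3 kcal/mol too low. The path was traced from a single starting conformer. The potential mimics ωB97M-V/def2-TZVPD.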